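Bonds to make and break in `FC(F)(F)[C:3]1=[C:6](c2cccc(Cl)c2)[CH2:4][C:5](=[O:2])[CH2:8]1>>[O+:2]#[C-:5].FC(F)(F)[C:3]([C:6](c1cccc(Cl)c1)=[CH2:4])=[CH2:8]`: C4-C5 and C8-C5 break, and no new pair of atoms gets joined.

As drawn, from left to right, this step is a cheletropic loss of carbon monoxide from a cyclic ketone to a diene.

Left side: one molecule, a cyclic ketone built on a five-membered all-carbon ring. Walking round it from the carbonyl carbon: C5, C4, C6, C3, C8, and back to C5. C5 carries O2 through a double bond. C4 and C8 are methylene carbons, each with two hydrogens. The ring double bond lies between C3 and C6. C3 carries the trifluoromethyl group, and C6 carries a phenyl ring with chlorine at the meta position. C4 stands next to the aryl-bearing C6 and C8 next to the trifluoromethyl-bearing C3, and the two ring bonds to C5 are different bonds as drawn.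

Right side: two separate molecules. One is carbon monoxide, made of C5 and O2, drawn with a triple bond, a formal plus charge on O2 and a formal minus charge on C5. C5 has two carbon neighbours on the left and none on the right. The other molecule is an open-chain diene, four carbons in a row: C8, C3, C6, C4. C3-C8 rises to a double bond, C4-C6 rises to a double bond, and C6-C3 drops to a single bond. C4 and C8 are now the methylene ends of the diene, and its two inner carbons carry different groups.

Both levels are run on one set of geometries, from B3LYP-D3(BJ)/def2-SVP; a reaction energy is the difference between the separate, relaxed molecules of the two sides; the comparison is of electronic energies in the gas phase.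

This step's reaction energy is 24.0 kcal/mol at M06-2X/def2-TZVP and 25.6 kcal/mol at ωB97M-V/def2-TZVP: the reaction energy shifts by +1.6 kcal/mol.

Over 454 counted steps of this class, the median shift is +1.8 kcal/mol, with eight of ten between +1.0 kcal/mol and +2.6 kcal/mol; this step, one of those counted, lies inside that span.

For a further step in this class, add 1.8 kcal/mol to the value at M06-2X/def2-TZVP, and the result estimates that step's reaction energy at ωB97M-V/def2-TZVP, with a margin of 0.8 kcal/mol (how far that span reaches from its median); that margin is on the change of level alone.

For this step the rule yields 24.0 kcal/mol plus 1.8 kcal/mol, that is 25.8 kcal/mol; the calculation at ωB97M-V/def2-TZVP has 25.6 kcal/mol; the two values lie 0.2 kcal/mol apart, inside the margin.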